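One group changes between the two reactants. The propanoyl member `CCC(=O)[C@H:7]1[CH2:8][C:6](C(F)(F)F)=[N:9]1` carries a propanoyl group on C7, joined through its carbonyl carbon. The acetoxy member `CC(=O)O[C@H:7]1[CH2:8][C:6](C(F)(F)F)=[N:9]1` carries an acetoxy group there, joined through an oxygen atom. Everything else is shared: the ring of C7, C8, C6 and N9, the trifluoromethyl group on C6, and the double bond between C6 and N9.

What happens to that ring? The step is drawn as `CCC(=O)[C@H:7]1[CH2:8][C:6](C(F)(F)F)=[N:9]1>>CCC(=O)/[CH:7]=[N:9]/[C:6](C(F)(F)F)=[CH2:8]`, and the acetoxy member runs the same way. C8-C7 breaks and the ring opens. N9-C7 rises to a double bond, C8-C6 rises to a double bond, and C6-N9 drops to a single bond. The varied group sits on C7, an atom that loses a bond in this step.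

Two questions are open. Does swapping the group on C7 change the barrier to ring opening, and in which direction? And what happens to the breaking bond at the transition state?

The first of these needs an energy scale: unless something else is named, an energy here is an electronic energy at ωB97M-V/def2-TZVP on geometries from B3LYP-D3(BJ)/def2-SVP in the gas phase, and a barrier is counted from the reactant at its lowest located minimum. In the calculation, going from the propanoyl member to the acetoxy member lowers the barrier in electronic energy above the reactant at its lowest located minimum at ωB97M-V/def2-TZVP//B3LYP-D3(BJ)/def2-SVP in the gas phase by 6.3 kcal/mol, from 35.5 kcal/mol to 29.2 kcal/mol.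

Now the transition states. The bond to look at is C8-C7, the one drawn as breaking, with the changed group on one of its two atoms. How long is it at each saddle point? In the optimised structures, C8-C7 at the transition state of the propanoyl member, 2.11 Å, is longer than that bond at the transition state of the acetoxy member, 2.07 Å.

Where does each saddle point stand on the way from reactant to product? The bond orders are of Wiberg's kind, in the IAO basis, at B3LYP-D3(BJ)/def2-SVP. Along the path, the transition state is central in both members.

Where does the step end? Ring opening gives the open chains `[CH2:8]=[C:6](/[N:9]=[CH:7]/C(=O)CC)C(F)(F)F` and `[CH2:8]=[C:6](/[N:9]=[CH:7]/OC(C)=O)C(F)(F)F`, each with the varied group still on C7 and a methylene end at C8. As computed, the reaction energy in electronic energy between the reactant and the product, each at its lowest located minimum at ωB97M-V/def2-TZVP//B3LYP-D3(BJ)/def2-SVP in the gas phase for the acetoxy member, -8.9 kcal/mol, is lower than that for the propanoyl member, -4.0 kcal/mol.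

One question remains: how far does the comparison of the barriers hang on the level of theory? Read on the energies of the geometry optimisation itself, the barrier in electronic energy above the reactant at its lowest located minimum at B3LYP-D3(BJ)/def2-SVP in the gas phase for the propanoyl member, 31.7 kcal/mol, is higher than that for the acetoxy member, 26.2 kcal/mol.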